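`COC(=O)Oc1c[cH:6][cH:2][cH:1][c:7]1[O:3][CH2:11][CH:9]=[CH2:10]`

How high is the barrier of this step, and how far does the number differ from one level of theory to the next?

Let us begin with the reactant as drawn. The ring carbon C7 carries O3, and O3 carries an allyl group through C11, whose chain runs on to C9 and the end carbon C10. Next to C7 stands a ring carbon with a methyl carbonate group on it, and on the other side of C7 stands C1, which bears a hydrogen. Here is the whole step: `COC(=O)Oc1c[cH:6][cH:2][cH:1][c:7]1[O:3][CH2:11][CH:9]=[CH2:10]>>COC(=O)OC1=C[CH:6]=[CH:2][C@H:1]([CH2:10][CH:9]=[CH2:11])[C:7]1=[O:3]`.

Now compare the two sides. C1-C10 forms and O3-C11 breaks, so the chain moves from the oxygen to the ring carbon C1 and is attached through its other end. C7-O3 rises to a double bond, and C1-C7 drops to a single bond. In the chain, C11-C9 rises to a double bond, and C9-C10 drops to a single bond. In the ring, C1-C2 drops to a single bond, and C2-C6 rises to a double bond. As drawn, from left to right, this step is a Claisen-type [3,3]-sigmatropic rearrangement of an allyl vinyl or allyl aryl ether, sulfide or amine.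

The saddle point and the minima on both sides were optimised at B3LYP-D3(BJ)/def2-SVP. At the saddle point, six of the eight labelled atoms form a ring with a chair shape. What does it cost to reach that point? What do two other levels give as single points on those structures? And what separates each of them from the level of the optimisation?

Unless something else is named, barriers are counted from the reactant at its lowest located minimum and given in electronic energy, in the gas phase, at B3LYP-D3(BJ)/def2-SVP. For the first question, the calculation arrives at a 31.8 kcal/mol barrier in electronic energy above the reactant at its lowest located minimum at B3LYP-D3(BJ)/def2-SVP in the gas phase. The first single-point level brings a 33.2 kcal/mol barrier in electronic energy above the reactant at its lowest located minimum at B3LYP/6-31G(d)//B3LYP-D3(BJ)/def2-SVP in the gas phase. The second single-point level brings a 40.0 kcal/mol barrier in electronic energy above the reactant at its lowest located minimum at M06-2X/6-31G(d)//B3LYP-D3(BJ)/def2-SVP in the gas phase.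

What about the product against the reactant? The level of the optimisation yields a reaction energy of 10.0 kcal/mol in electronic energy between the reactant and the product, each at its lowest located minimum at B3LYP-D3(BJ)/def2-SVP in the gas phase. The first single-point level yields a reaction energy of 10.2 kcal/mol in electronic energy between the reactant and the product, each at its lowest located minimum at B3LYP/6-31G(d)//B3LYP-D3(BJ)/def2-SVP in the gas phase. The second yields a reaction energy of 11.5 kcal/mol in electronic energy between the reactant and the product, each at its lowest located minimum at M06-2X/6-31G(d)//B3LYP-D3(BJ)/def2-SVP in the gas phase.

Now for the differences in the barrier, taken in the same order. In electronic energy in the gas phase, the change from B3LYP-D3(BJ)/def2-SVP to B3LYP/6-31G(d)//B3LYP-D3(BJ)/def2-SVP raises the barrier, counted from the reactant at its lowest located minimum, by 1.4 kcal/mol. For the second single-point level, in electronic energy in the gas phase, the change from B3LYP-D3(BJ)/def2-SVP to M06-2X/6-31G(d)//B3LYP-D3(BJ)/def2-SVP raises the barrier, counted from the reactant at its lowest located minimum, by 8.2 kcal/mol.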